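For the step below, what do other levels of theory do to the barrier at the same saddle point, and how high is the barrier at each of them?

Start with the two molecules as drawn, `c1csc([C:1]#[N+:6][O-:7])c1` and `CCOC(=O)[C:4]#[CH:9]`. In the left-hand molecule, C1 carries the thiophene ring, attached through a ring carbon next to the sulfur. C1 is triply bonded to N6, which bears a positive formal charge, and N6 is joined to O7, which bears a negative formal charge and has no further substituent. The reacting chain therefore has the thiophene ring at its carbon end and a lone oxygen at its other end. In the right-hand molecule, C4 and C9 are the two carbons of a triple bond. C4 carries the ethyl ester group, attached through its carbonyl carbon, and C9 carries only a hydrogen.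

The reaction as drawn is `c1csc([C:1]#[N+:6][O-:7])c1.CCOC(=O)[C:4]#[CH:9]>>CCOC(=O)[c:4]1[c:1](-c2cccs2)[n:6][o:7][cH:9]1`. As drawn, from left to right, this step is a 1,3-dipolar cycloaddition of a nitrile oxide to an alkyne.

Two bonds form, C1-C4 and O7-C9. The carbon of the thiophene-bearing end joins the carbon with the ester group, and the oxygen joins the carbon with the hydrogen. The product has a ring of five atoms, running C1, N6, O7, C9, C4, with the thiophene ring on C1, the ester group on C4 and the hydrogen still on C9. At the saddle point, the reacting atoms form a ring of five atoms.

The saddle point and the minima on both sides were optimised at B3LYP-D3(BJ)/def2-SVP, in the gas phase. Every other level here is a single point on those geometries. What does going to each of these levels do to the barrier? How high is the barrier at each level? And what reaction energy belongs to each?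

Energies are given in electronic energy at B3LYP-D3(BJ)/def2-SVP in the gas phase and a barrier is counted from the separated molecules, unless something else is named.

The change of basis set alone comes first: from B3LYP-D3(BJ)/def2-SVP to B3LYP-D3(BJ)/6-31G(d)//B3LYP-D3(BJ)/def2-SVP the barrier, counted from the separated molecules, falls by 1.9 kcal/mol; both barriers are in electronic energy in the gas phase. Next comes a change of functional on the same basis set: from B3LYP-D3(BJ)/def2-SVP to PBE0-D3(BJ)/def2-SVP//B3LYP-D3(BJ)/def2-SVP the barrier, counted from the separated molecules, moves by 0.4 kcal/mol: the two values count as about the same; both barriers are in electronic energy in the gas phase. The remaining level differs in functional and in basis set: from B3LYP-D3(BJ)/def2-SVP to ωB97M-V/def2-TZVP//B3LYP-D3(BJ)/def2-SVP the barrier, counted from the separated molecules, rises by 3.7 kcal/mol; both barriers are in electronic energy in the gas phase.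

Now the barriers themselves. The starting value is a barrier that comes to 4.5 kcal/mol above the separated molecules, in electronic energy at B3LYP-D3(BJ)/def2-SVP in the gas phase. In the same order of levels, next stands a barrier that comes to 2.6 kcal/mol above the separated molecules, in electronic energy at B3LYP-D3(BJ)/6-31G(d)//B3LYP-D3(BJ)/def2-SVP in the gas phase. Then comes a barrier that comes to 4.9 kcal/mol above the separated molecules, in electronic energy at PBE0-D3(BJ)/def2-SVP//B3LYP-D3(BJ)/def2-SVP in the gas phase. The last of the barriers is a barrier that comes to 8.2 kcal/mol above the separated molecules, in electronic energy at ωB97M-V/def2-TZVP//B3LYP-D3(BJ)/def2-SVP in the gas phase.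

What remains is the energy between the two ends of the step. The calculation has a -86.8 kcal/mol reaction energy between the separate, relaxed molecules of the two sides, in electronic energy at B3LYP-D3(BJ)/def2-SVP in the gas phase. In the same order of levels, next stands a -90.4 kcal/mol reaction energy between the separate, relaxed molecules of the two sides, in electronic energy at B3LYP-D3(BJ)/6-31G(d)//B3LYP-D3(BJ)/def2-SVP in the gas phase. Then comes a -94.8 kcal/mol reaction energy between the separate, relaxed molecules of the two sides, in electronic energy at PBE0-D3(BJ)/def2-SVP//B3LYP-D3(BJ)/def2-SVP in the gas phase. The last entry is a -89.8 kcal/mol reaction energy between the separate, relaxed molecules of the two sides, in electronic energy at ωB97M-V/def2-TZVP//B3LYP-D3(BJ)/def2-SVP in the gas phase.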